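`C[C:6](=[O:9])/[C:4](O)=[C:3](\C)N`

At the saddle point the reacting atoms C3, C4, C6 and O9 form a ring of four atoms. The starting molecule `C[C:6](=[O:9])/[C:4](O)=[C:3](\C)N` is an open chain. C6 is the carbonyl carbon, drawn with a double bond to O9 and carrying a methyl group. It is joined to C4, which bears a hydroxyl group. C4 is drawn with a double bond to C3, and C3 carries a methyl group and an amino group. In the product `C[C:6]12[O:9][C:4]1(O)[C:3]2(C)N` two links cross this chain. C6-C3 forms, and C4-O9 forms. C4-C3 drops to a single bond, and C6-O9 drops to a single bond. C6 and C4 are already joined in the chain, so each new link closes a small ring. As drawn, the product holds a three-membered carbon ring and a three-membered ring with oxygen in it, and the two rings share one carbon-carbon edge.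

The saddle point and the minima on both sides of it were optimised at B3LYP-D3(BJ)/def2-SVP in the gas phase; every other level enters as a single point on those structures. How high is the barrier of this double ring closure? By how much does the answer differ when a different level evaluates the same structures?

The convention comes before any energy: barriers are counted from the minimum at the reactant end of the path; unless something else is named they are given in electronic energy, in the gas phase, at B3LYP-D3(BJ)/def2-SVP.

The shifts are taken with the geometry's own level as the point of departure. With the basis set kept, in electronic energy in the gas phase, the change from B3LYP-D3(BJ)/def2-SVP to B3LYP/def2-SVP//B3LYP-D3(BJ)/def2-SVP moves the barrier, counted from the minimum at the reactant end of the path, by 0.4 kcal/mol, which counts as about the same. The next two levels carry a different basis set. For the former of them, in electronic energy in the gas phase, the change from B3LYP-D3(BJ)/def2-SVP to M06-2X/def2-TZVP//B3LYP-D3(BJ)/def2-SVP moves the barrier, counted from the minimum at the reactant end of the path, by 0.5 kcal/mol, which counts as about the same. For the latter, in electronic energy in the gas phase, the change from B3LYP-D3(BJ)/def2-SVP to ωB97M-V/def2-TZVP//B3LYP-D3(BJ)/def2-SVP lowers the barrier, counted from the minimum at the reactant end of the path, by 1.5 kcal/mol.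

The barriers themselves come next, in the same order of levels. The geometry's own level yields a 92.6 kcal/mol barrier in electronic energy above the minimum at the reactant end of the path at B3LYP-D3(BJ)/def2-SVP in the gas phase. The single point with the same basis set returns a 92.2 kcal/mol barrier in electronic energy above the minimum at the reactant end of the path at B3LYP/def2-SVP//B3LYP-D3(BJ)/def2-SVP in the gas phase. After it stands a 93.1 kcal/mol barrier in electronic energy above the minimum at the reactant end of the path at M06-2X/def2-TZVP//B3LYP-D3(BJ)/def2-SVP in the gas phase. The series closes with a 91.1 kcal/mol barrier in electronic energy above the minimum at the reactant end of the path at ωB97M-V/def2-TZVP//B3LYP-D3(BJ)/def2-SVP in the gas phase.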